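Start with what sits on the reacting atoms. In `C[S:9]C1CC1`, S9 carries two carbon groups, a methyl group and a cyclopropyl ring, and it has no oxygen on it yet. The other molecule, `Clc1ccc([C:4](=[O:7])[O:8][OH:3])cc1`, has its reacting atoms in one chain on the aromatic ring: C4 is bonded to the ring, O7 is doubly bonded to C4, and O8 is singly bonded to C4. O8 is bonded on to O3, and O3 bears H3, the hydroxyl hydrogen at the end of the chain. A chlorine sits on the aromatic ring, para to C4. The whole step as drawn: `C[S:9]C1CC1.Clc1ccc([C:4](=[O:7])[O:8][OH:3])cc1>>C[S@:9](C1CC1)=[O:3].Clc1ccc([C:4]([OH:7])=[O:8])cc1`. As drawn, from left to right, this step is an oxidation of a sulfide or thiophene at sulfur by a peracid.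

Sulfur takes up the outer oxygen of the chain. S9-O3 forms, and the peroxide bond O3-O8 breaks, so O3 leaves the peracid for good. O3 also parts with its hydrogen: O3-H3 breaks, and H3 lands on the carbonyl oxygen of the same group, where H3-O7 forms. The two oxygens on C4 then swap roles. C4-O8 rises to a double bond, and C4-O7 drops to a single bond. The products are the sulfoxide `C[S@@:9](=[O:3])C1CC1`, drawn with one defined configuration at S9, and the carboxylic acid `O=C(O)c1ccc(Cl)cc1`. The methyl group, the cyclopropyl ring, the aromatic ring and its chlorine carry no bond that changes.

Geometries from B3LYP-D3(BJ)/def2-SVP; on them electronic energies in the gas phase, barriers from the complex of the two partners. The two molecules first bind to a complex that lies 10.3 kcal/mol below them at B3LYP-D3(BJ)/def2-SVP; from the separated molecules the saddle point stands at 0.4 kcal/mol: the barriers here count from the complex, where the climb starts. The depth of the complex is no sharp number here: in a double-zeta basis close partners borrow each other's basis functions, and that lowers both the complex and the transition state by a few kcal/mol against the separated molecules. -1.9 kcal/mol: by so much this step's barrier moves from B3LYP-D3(BJ)/def2-SVP, 10.7 kcal/mol, to B3LYP-D3(BJ)/def2-TZVP, 8.8 kcal/mol. Its class, 75 steps computed alike, has a median of -3.3 kcal/mol for that change, with eight of ten from -4.7 kcal/mol to -2.0 kcal/mol: this step lies over the upper end of that span. In eight of ten or more of these steps the class's median, added to the barrier at B3LYP-D3(BJ)/def2-SVP, gave the barrier at B3LYP-D3(BJ)/def2-TZVP to within 1.4 kcal/mol: on a next step of the class computed alike allow for that much. For this step too the sum came within the allowance: 7.4 kcal/mol, 1.4 kcal/mol from its barrier at B3LYP-D3(BJ)/def2-TZVP; the allowance is the longer of the span's two sides, so a step beyond the span's nearer end can still lie within the allowance; taken as it is, the barrier at B3LYP-D3(BJ)/def2-SVP misses that at B3LYP-D3(BJ)/def2-TZVP by 1.9 kcal/mol; this step is itself among the 75 steps counted.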